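`O=[C:6]=[O:9].C=[C:3]=[N+:1]=[N-:7]`

How far does the barrier of this reaction shift from one level of theory to another?

Let us begin with the ring of five atoms at the saddle point, C3, N1, N7, C6 and O9, and with the reaction as drawn: `O=[C:6]=[O:9].C=[C:3]=[N+:1]=[N-:7]>>C=[C:3]1[O:9][C:6](=O)[N:7]=[N:1]1`. Read the structures atom by atom. One molecule is carbon dioxide, with C6 at its centre and O9 as one of its two oxygens. The other carries a methylene end on C3, and its chain runs through N1 to the terminal N7. Two new bonds are needed: C6-N7 forms and C3-O9 forms. C6-O9 drops to a single bond, and C3-N1 drops to a single bond. In the product, C3 still bears its methylene group and C6 still bears its other oxygen as a carbonyl group.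

That saddle point, with the minima on both sides, was optimised at B3LYP-D3(BJ)/def2-SVP, and each other level is a single point on those geometries. So what is open? What does the dispersion term do to the barrier? Which way does the barrier shift at M06-2X/def2-TZVP, and by how much? And at ωB97M-V/def2-TZVP? How high is the barrier at each level?

One convention comes ahead of the energies. The level is B3LYP-D3(BJ)/def2-SVP in the gas phase and the energies are given in electronic energy, unless something else is named; a barrier is counted from the separated molecules.

Take the dispersion term on its own. At B3LYP-D3(BJ)/def2-SVP, in electronic energy, the D3(BJ) dispersion term lowers the barrier, counted from the separated molecules, by 3.2 kcal/mol. Now turn to the next name on our list, still for the closing of C6-N7 and C3-O9. Going from B3LYP-D3(BJ)/def2-SVP to M06-2X/def2-TZVP//B3LYP-D3(BJ)/def2-SVP, in electronic energy in the gas phase, raises the barrier, counted from the separated molecules, by 4.5 kcal/mol. The same saddle point then goes to the remaining level. Going from B3LYP-D3(BJ)/def2-SVP to ωB97M-V/def2-TZVP//B3LYP-D3(BJ)/def2-SVP, in electronic energy in the gas phase, raises the barrier, counted from the separated molecules, by 2.3 kcal/mol.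

With the shifts in hand, the barriers themselves can stand one by one, in the same order. The optimised saddle point has a barrier of 32.1 kcal/mol in electronic energy above the separated molecules at B3LYP-D3(BJ)/def2-SVP in the gas phase. Leaving out the dispersion term, the calculation gives a barrier of 35.3 kcal/mol in electronic energy above the separated molecules at B3LYP/def2-SVP//B3LYP-D3(BJ)/def2-SVP in the gas phase. Next comes a barrier of 36.5 kcal/mol in electronic energy above the separated molecules at M06-2X/def2-TZVP//B3LYP-D3(BJ)/def2-SVP in the gas phase. The last of the four computed values is a barrier of 34.3 kcal/mol in electronic energy above the separated molecules at ωB97M-V/def2-TZVP//B3LYP-D3(BJ)/def2-SVP in the gas phase.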